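Study notes, one step to think through: `CC(C)[C:4]#[N+:3][O-:2].C[C:9]#[C:1]CO>>CC(C)[c:4]1[n:3][o:2][c:9](C)[c:1]1CO`.

On seeing these structures the forecaster thought that the step would run strongly downhill once the five-membered ring closed. The step drawn here, read from left to right, is a 1,3-dipolar cycloaddition of a nitrile oxide to an alkyne. Partner A is `CC(C)[C:4]#[N+:3][O-:2]`, which bears O2, N3 and C4, and partner B is `C[C:9]#[C:1]CO`, which bears C1 and C9.

Reading the drawing: C4 carries the isopropyl group and is triple-bonded to N3, N3 has the formal plus charge, and O2 has the formal minus charge. C1 and C9 share the triple bond of partner B, with the hydroxymethyl group on C1 and the methyl group on C9. Two bonds form, C4-C1 and O2-C9. The ring of the product holds O2, N3, C4, C1 and C9, five atoms, and nothing is drawn as breaking.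

Now the reasoning from the structures alone. The forecaster mistook the carbon end of partner A for the more nucleophilic end and the more accessible one, though in this nitrile oxide the oxygen is both. It reasoned that the oxygen of the hydroxymethyl group would withdraw some density and make C1 the better electrophilic site, which is probably mistaken, as such a pull tends to make the far carbon, C9, the more electrophilic. The methyl group on C9 was thought to push density into the triple bond and to retard that end slightly. The forecaster concluded that the carbon-carbon distance at the transition state should be noticeably shorter than the oxygen-carbon distance. The forecaster expected an early transition state, since the step would be very exothermic and both new bonds would still be long at that point. It also expected the triple bonds to have bent very little there. On the barrier, the forecaster reasoned that an internal alkyne with these two groups would react less readily than a terminal one. The isopropyl group on C4 should add a little cost as well. Therefore the forecaster expected a barrier somewhat raised on both counts, reckoned from the prereaction complex.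

Time for the calculation. How long are the two new bonds at the saddle point? The optimised structure has C4-C1 at 2.25 Å at the transition state. The forecast of 2.20 Å for C4-C1 is 0.05 Å shorter than the calculated value and counts as a hit. The oxygen end of the saddle point has O2-C9 at 2.33 Å. The forecast of 2.35 Å for O2-C9 is 0.02 Å longer than the calculated value and counts as a hit. For scale, the finished ring has C4-C1 at 1.44 Å at the product end of the path and O2-C9 at 1.35 Å.

How far have the bonds come at the saddle point? A note on terms for later: by bond order is meant the Wiberg bond order in the IAO basis, by charge the IAO charge, at B3LYP-D3(BJ)/def2-SVP. The two new bonds show C4-C1 with a bond order of 0.26 at the transition state and O2-C9 with a bond order of 0.19. Inside the partners the same structure has N3-O2 with a bond order of 1.40, C4-N3 with a bond order of 2.13 and C1-C9 with a bond order of 2.52. C4-C1 stands at 21% of its change in bond order, and O2-C9 stands at 17% of its change in bond order. The two forming bonds have made 19% of their change in bond order on average. On where the saddle point sits along the path, the blind forecast that the transition state would be early holds: the saddle point is early. Along the path the bonds change in one stage.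

How does charge sit between the two partners? The computed saddle point carries a net charge of -0.01 e on partner A at the transition state and a net charge of 0.01 e on partner B at the transition state.

Energies next: the setting, unless another is named: electronic energy with zero-point energy, ωB97M-V/def2-TZVP//B3LYP-D3(BJ)/def2-SVP, the gas phase, with a barrier measured from the complex of the two partners.

Now the orbitals. Partner A has the HOMO of partner A at -6.8 eV at B3LYP-D3(BJ)/def2-SVP and the LUMO of partner A at 0.6 eV at B3LYP-D3(BJ)/def2-SVP. Partner B has the HOMO of partner B at -7.0 eV at B3LYP-D3(BJ)/def2-SVP and the LUMO of partner B at 0.7 eV at B3LYP-D3(BJ)/def2-SVP. The gap from the HOMO of partner A to the LUMO of partner B at B3LYP-D3(BJ)/def2-SVP, 7.4 eV, and the gap from the HOMO of partner B to the LUMO of partner A at B3LYP-D3(BJ)/def2-SVP, 7.6 eV, are about the same.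

For the whole step, from one end of the path to the other, the calculation gives a reaction energy that comes to -75.4 kcal/mol in electronic energy with zero-point energy between the minima at the two ends of the path at ωB97M-V/def2-TZVP//B3LYP-D3(BJ)/def2-SVP in the gas phase.

Last comes the height of the saddle point, where the computed path has a barrier that comes to 19.8 kcal/mol in electronic energy with zero-point energy above the complex of the two partners at ωB97M-V/def2-TZVP//B3LYP-D3(BJ)/def2-SVP in the gas phase. The blind forecast of 15.0 kcal/mol for the barrier in electronic energy with zero-point energy above the complex of the two partners at ωB97M-V/def2-TZVP//B3LYP-D3(BJ)/def2-SVP in the gas phase lies 4.8 kcal/mol under the calculated value.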